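Consider `O=c1[nH]c([NH2:7])[cH:12]o1>>O=c1[nH]c([NH3+:7])[c-:12]o1` and, beside it, `C[c:2]1[c:10](N)[nH][nH:11][c:8]1=[O:4]>>C[C:2]([C:10]1(N)N[NH:11]1)=[C:8]=[O:4]`. Both start from a five-membered heterocycle that carries a ring carbonyl group and an exocyclic amino group. Both are rearrangements within a single molecule. What moves in each is different, and the two are taken in turn.

The first reaction starts from `O=c1[nH]c([NH2:7])[cH:12]o1`, an oxazolone. Its ring holds one oxygen and one nitrogen, with the carbonyl carbon between them. The ring nitrogen bears a hydrogen, and the carbon next to it bears the amino group, whose nitrogen is N7. The remaining ring carbon, C12, lies between that amino-bearing carbon and the ring oxygen, and it carries H12, the sole hydrogen on carbon in the molecule. N7 and C12 are separated by one ring carbon. Two bonds change: C12-H12 breaks and N7-H12 forms. The hydrogen leaves the ring carbon and arrives on the exocyclic nitrogen. The product, `O=c1[nH]c([NH3+:7])[c-:12]o1`, keeps the ring and every bond between its heavy atoms as drawn. What is new is a pair of formal charges. N7 now bears three hydrogens and a positive charge, and C12, next to the ring oxygen, bears a negative charge. The molecule stays neutral overall, and four bonds to hydrogen stand on either side of the arrow.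

All barriers here stand at ωB97M-V/def2-TZVP on geometries from B3LYP-D3(BJ)/def2-SVP in the gas phase; each barrier is counted from the minimum at the reactant end of the path. Temperature 298.15 K; zero-point and thermal terms from a frequency calculation at B3LYP-D3(BJ)/def2-SVP. The barrier of the first reaction, kind by kind, in kcal/mol: 82.2 (electronic energy), 79.4 (with zero-point energy), 79.0 (enthalpy), 79.7 (free energy, harmonic, 1 atm), 79.7 (free energy, low modes after Grimme, 1 M).

The second reaction starts from `C[c:2]1[c:10](N)[nH][nH:11][c:8]1=[O:4]`, a pyrazolone. Here the ring holds two adjacent nitrogens, each with a hydrogen, and three carbons. C8 is the carbonyl carbon, with O4 outside the ring; it is bonded to N11 on one side and to C2 on the other. C2 bears a methyl group, and C10, its other neighbour, bears the amino group and is bonded to the other ring nitrogen. All five named atoms are carbon, nitrogen or oxygen. N11-C8 breaks, which opens the ring beside the carbonyl group, and N11-C10 forms, which ties N11 to the carbon that already holds the other ring nitrogen. The result is `C[C:2]([C:10]1(N)N[NH:11]1)=[C:8]=[O:4]`. A three-membered ring of one carbon and two nitrogens, a diaziridine, has taken the place of the five-membered ring, and its carbon still carries the amino group. Along the carbon chain, C10-C2 drops to a single bond and C8-C2 rises to a double bond. C2, C8 and O4 then make up a ketene unit, with the methyl group and the new ring on C2. At the transition state four of the five named atoms form a ring, and C8-O4, a bond that changes only in its computed order, lies outside it. Seven bonds to hydrogen stand in the reactant drawing: three in the methyl group, two in the amino group and one on each ring nitrogen. All seven are found again in the product.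

For the second reaction, in kcal/mol: 82.3 in electronic energy, 79.2 with zero-point energy, 79.6 as an enthalpy, 78.7 as a free energy (harmonic, 1 atm), 78.7 as a free energy (low modes after Grimme, 1 M). From 1 atm to 1 M neither free-energy barrier moves: in each reaction one species becomes one saddle point. Apart from the standard state, the last step moves the first reaction's barrier by 0.0 and the second's by 0.0 kcal/mol: the low modes' treatment after Grimme.

Side by side, the drawings show several points in common. Each reactant is a five-membered ring with a carbonyl carbon bonded to a ring nitrogen that bears hydrogen. Each has an amino group on a ring carbon, and each gives one isomeric product. The points of contrast are several too. The oxazolone keeps its ring and its skeleton and ends with two formal charges; the pyrazolone gives up its ring for a three-membered one and a ketene, and its product is drawn uncharged. In the oxazolone the amino nitrogen is itself among the atoms whose bonds change, whereas in the pyrazolone the amino group is a bystander on C10. One bond forms and one breaks in each, but the second reaction has two other bonds whose drawn order changes, and the ring atoms, the substituents and the hydrogen counts differ also.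

Read off the drawings, one or more of the bonds that form or break in the first reaction end at a hydrogen atom, in the second reaction none does; both start from one molecule and end as one. For the hydrogen shift and the ring contraction in turn, zero-point energy shifts the first reaction's barrier by -2.8 and the second's by -3.1 kcal/mol: the two steps are about the same. The bonds to hydrogen can be counted off each reactant drawing; the first reaction has four modes above 2,500 cm-1 in the reactant and three at the saddle point; the second has seven and seven; in both the first count equals the number of bonds to hydrogen atoms. C12-H12 breaks and N7-H12 forms in the hydrogen shift, and the modes above 2,500 cm-1 move the first reaction's barrier by -5.1 and the second's by -0.2 kcal/mol: the first reaction's part is the lower by 4.9 kcal/mol; all other modes together move the first's by +2.3 and the second's by -2.9 kcal/mol. Set among other pairs that differ in the same respect, this pair's two zero-point steps are about the same; in 79 of 100 pairs of this kind the zero-point step is the lower where a hydrogen is among the atoms whose bonds form or break. Each case also has a family of its own: among the 624 reactions from one molecule, where a hydrogen goes from carbon to nitrogen, the zero-point step has a median of -3.9 and its first and last tenth at -4.9 and -3.1 kcal/mol: the first reaction's, -2.8 kcal/mol, lies above the last. For the ring contraction to the ketene, -3.1 kcal/mol is the second reaction's zero-point step; the 2,894 reactions from one molecule with no hydrogen among the atoms whose bonds form or break, whose changing bonds close a ring of four, have a median of -1.9, with the first tenth at -3.3 and the last at -0.8 kcal/mol: it lies between the two tenths. Hydrogen shift and ring contraction placed side by side, in electronic energy and in free energy (low modes after Grimme, 1 M) alike the two barriers lie within 1.0 kcal/mol of each other.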